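`COCC(COC)[S@H+:1][Si-:7](C)C`

In the reactant, S1 carries H1 and a secondary carbon bearing two methoxymethyl groups, and the adjacent Si7, the atom that takes up H1, carries two methyl groups. The step as drawn is `COCC(COC)[S@H+:1][Si-:7](C)C>>COCC(COC)[S:1][SiH:7](C)C`. As drawn, from left to right, this step is a shift of a hydrogen from sulfur to silicon in the Lewis adduct of a silylene with a single thiol molecule, the second half of the insertion into the S-H bond, computed in the gas phase. The left side is a single molecule with two formal charges on directly bonded atoms, positive on S1 and negative on Si7. The right side is again a single molecule, a dimethylsilyl sulfide, and neither S1 nor Si7 bears a formal charge there. One bond is new on the product side, Si7-H1, and one is gone, S1-H1. S1 has three bonds in the reactant and two in the product, whereas Si7 has three bonds in the reactant and four in the product. As drawn, S1 holds one lone pair in the reactant and two in the product, and Si7 holds one lone pair in the reactant and none in the product. The labelled reactant assigns a configuration at S1, which is a stereocentre on that side and is none in the product. The class is one in which one molecule becomes another; the geometries, the harmonic frequencies and the energies all come from one level, B3LYP-D3(BJ)/def2-SVP in the gas phase; a reaction energy here is the product side's energy less the reactant side's, taken between the reactant and the product, each at its lowest located minimum. The correction of this step is +0.8 kcal/mol: its reaction energy is -51.7 kcal/mol in electronic energy and -50.9 kcal/mol with zero-point energy. The correction is a change in zero-point energy, the energy that every vibration keeps even at absolute zero: no molecule is gained or lost here, so the correction reflects stiffer or softer vibrations, not more or fewer of them. Leaving the class aside and counting all 17,607 computed steps in which one molecule becomes another, none larger than 26 non-hydrogen atoms, the median of the corrections is 0.0 kcal/mol and four in five fall between -0.9 kcal/mol and +1.9 kcal/mol; for a step whose class is not counted, that gives the rule by the count of molecules: the electronic reaction energy as it stands, margin 1.9 kcal/mol. Among 141 counted steps of this class the median correction is +0.8 kcal/mol; +0.7 kcal/mol to +1.0 kcal/mol holds four in five; the step told here stands inside that range. To estimate the reaction energy with zero-point energy of a further step of this class, add 0.8 kcal/mol to its electronic reaction energy and allow a margin of 0.2 kcal/mol, and at least four in five of the counted corrections lie that near the median; the margins told here describe the correction's spread, not the reaction energy's accuracy. Here the rule by the count of molecules leaves -51.7 kcal/mol as it stands, and the calculation gives -50.9 kcal/mol: a gap of 0.8 kcal/mol, inside that rule's margin of 1.9 kcal/mol. The class's rule on this step: -51.7 kcal/mol plus 0.8 kcal/mol gives -50.9 kcal/mol, which is the computed value to the tenth; the nearer estimate is the class's.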